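Between the two sides of `C[C:6]#[N+:4][N-:1]/[CH:9]=[N:3]/c1ccccc1>>C[c:6]1[n:4][n:1][cH:9][n:3]1-c1ccccc1`, one bond has to be made, C6-N3, and none has to be broken. As drawn, from left to right, this step is a ring closure of an N-imidoyl nitrile imine to a 4H-1,2,4-triazole. The reactant is an open chain. C6 carries a methyl group and is triply bonded to N4, which bears a formal positive charge. N4 is joined to N1, which bears a formal negative charge. N1 is joined to C9, a carbon with one hydrogen, and C9 is doubly bonded to N3, the nitrogen that carries the phenyl group. The new bond C6-N3 links the two ends of this chain, the methyl-bearing carbon and the phenyl-bearing nitrogen, and closes a five-membered ring of C6, N4, N1, C9 and N3. In the product, N3 has three single bonds: to C6, to C9 and to the phenyl group. C6-N4, triple in the reactant, is drawn double in the product. N1-C9 rises to a double bond, and C9-N3 drops to a single bond. The product as drawn carries no formal charges. A solvent model enters by single points alone, on the geometries optimised in the gas phase; the barriers told here are electronic energies, all at B3LYP-D3(BJ)/def2-SVP; the zero of every barrier is the reactant at its lowest located minimum. In the gas phase this step's barrier is 6.0 kcal/mol; in a conductor-like polarizable continuum model of toluene it is 6.4 kcal/mol; that makes a shift of +0.4 kcal/mol. Looking at all 44 counted steps of this class, the same change of medium shifts the barrier by +0.5 kcal/mol in the median, and by +0.2 kcal/mol to +0.8 kcal/mol in eight of ten; this step, itself counted, lies within that span. For a further step that belongs to this class, to get the barrier in the conductor-like model of toluene, add 0.5 kcal/mol to the one in the gas phase; the margin that goes with the estimate is 0.3 kcal/mol, the span's greatest distance from the median; the margin speaks of the shift alone and leaves open whether the continuum model is right; more than half of the median shift is margin here (0.3 kcal/mol of 0.5 kcal/mol): the direction carries to a further step, the size much less so. With this step's own numbers the rule reads 6.0 kcal/mol plus 0.5 kcal/mol, or 6.5 kcal/mol, beside 6.4 kcal/mol computed in the conductor-like model of toluene; the gap, 0.1 kcal/mol, lies inside the margin; with nothing added the gap would be 0.4 kcal/mol.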